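`C/[CH:7]=[C:1](N)/[C:9](N)=[CH:3]/N`

The ring in which the bonds change holds four atoms at the saddle point, C7, C1, C9 and C3, and the reaction as drawn is `C/[CH:7]=[C:1](N)/[C:9](N)=[CH:3]/N>>C[CH:7]1[CH:3](N)[C:9](N)=[C:1]1N`. This step is classed by the bonds that change in it: a carbon-carbon bond forms, a carbon-carbon single bond becomes a double bond and two carbon-carbon double bonds become single bonds; the other members are steps that start from one molecule, taken from a public data set and computed anew, that share this pattern. For the class it counts which bonds change and which of them share an atom, nothing else in the molecule; no member has more than 10 non-hydrogen atoms.

Reactant first: an open chain of four carbons, running C7, C1, C9, C3. C1-C7 and C9-C3 are its two double bonds, and C9-C1 is the single bond between them. At one end, C7 bears a hydrogen and a methyl group. The two inner carbons, C1 and C9, bear one amino group each. At the other end, C3 bears a hydrogen and an amino group. Note for later: the molecule has three amino groups in all, and each sits on a reacting atom.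

Now the changes. C3-C7 forms, joining the two chain ends. C1-C7 drops to a single bond, C9-C3 drops to a single bond, and C9-C1 rises to a double bond. The product has a new four-membered carbon ring, whose saturated carbons C3 and C7 now bear an amino group and a methyl group respectively, plus one hydrogen each, and whose alkene carbons are C1 and C9.

In this class one molecule passes through the saddle point; level, geometries and harmonic frequencies: B3LYP-D3(BJ)/def2-SVP, gas phase; both barriers count from the minimum at the reactant end of the path. No vibration is ever at rest; what all of them keep at absolute zero is the zero-point energy, and its change enters the barrier. This step's barrier is 32.2 kcal/mol in electronic energy and 31.2 kcal/mol with zero-point energy: a correction of -1.0 kcal/mol. Counted over 344 of the class's steps, the correction has a median of -1.3 kcal/mol; the middle four fifths reach from -1.8 kcal/mol to -0.8 kcal/mol; the step told here lies inside that range. An estimate for a further step of the class: its electronic barrier with 1.3 kcal/mol taken off, give or take 0.5 kcal/mol; at least four counted steps in five bear that out. Here: 32.2 kcal/mol less 1.3 kcal/mol leaves 30.9 kcal/mol, against 31.2 kcal/mol computed: 0.3 kcal/mol apart, inside the margin.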